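Let us start with what stands on the board. The dipole `Br[C:7]#[N+:2][O-:6]` carries a bromine on C7, with N2 in the middle and O6 at the other end. The alkyne `CC[C:4]#[C:8]C(=O)OC` has an ethyl group on C4 and a methyl ester group on C8. The bonds C7-C4 and O6-C8 form, so a ring closes, and we arrive at `CC[c:4]1[c:7](Br)[n:2][o:6][c:8]1C(=O)OC`. In that product the ester-bearing carbon is joined to the ring oxygen, and the bromine-bearing carbon to the ethyl-bearing one.

What would one say with the structures alone? The forecaster reasoned that the ester polarises the triple bond and leaves the ethyl-bearing carbon as the end that the carbon terminus of the dipole should seek, but it probably mistook the polarity, since the ester makes the ethyl-bearing carbon electrophilic and the dipole's nucleophilic end is the oxygen. It thought that the ethyl group and the bromine would get in each other's way at the new carbon-carbon bond, and it expected the barrier to lie somewhat above that of a terminal alkyne. For the reaction energy the forecaster argued that two pi bonds are traded for two sigma bonds, and that a stabilised ring with a conjugated ester should add driving force.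

Now we need a convention: the level is ωB97M-V/def2-TZVP//B3LYP-D3(BJ)/def2-SVP in the gas phase and the energies are given in electronic energy, unless something else is named; a barrier is counted from the separated molecules. With that settled, our saddle point stands for a 12.2 kcal/mol barrier in electronic energy above the separated molecules at ωB97M-V/def2-TZVP//B3LYP-D3(BJ)/def2-SVP in the gas phase. On the height of that climb, the blind forecast of 14.0 kcal/mol for the barrier in electronic energy above the separated molecules at ωB97M-V/def2-TZVP//B3LYP-D3(BJ)/def2-SVP in the gas phase came out 1.8 kcal/mol too high, which counts as a hit. The product side closes the balance with a -92.9 kcal/mol reaction energy in electronic energy between the separate, relaxed molecules of the two sides at ωB97M-V/def2-TZVP//B3LYP-D3(BJ)/def2-SVP in the gas phase. The blind forecast of -66.0 kcal/mol for the reaction energy in electronic energy between the separate, relaxed molecules of the two sides at ωB97M-V/def2-TZVP//B3LYP-D3(BJ)/def2-SVP in the gas phase came out 26.9 kcal/mol too high.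

From where do we count? The two partners can meet in a complex on the way, and counting from there we write down a 16.4 kcal/mol barrier in electronic energy above the complex of the two partners at ωB97M-V/def2-TZVP//B3LYP-D3(BJ)/def2-SVP in the gas phase. Next we keep the geometries and change the level: on the geometries optimised at B3LYP-D3(BJ)/def2-SVP, the saddle point's and those of the minima on both sides, the barrier in electronic energy above the separated molecules in the gas phase comes to 7.5 kcal/mol at B3LYP-D3(BJ)/def2-SVP, 11.3 kcal/mol at M06-2X/6-31G(d), 9.9 kcal/mol at PBE0-D3(BJ)/def2-TZVP, 14.7 kcal/mol at ωB97X-D/def2-TZVP and 12.2 kcal/mol at ωB97M-V/def2-TZVP. Against the geometry's own level we note three shifts. Set against B3LYP-D3(BJ)/def2-SVP, PBE0-D3(BJ)/def2-TZVP//B3LYP-D3(BJ)/def2-SVP raises the barrier, counted from the separated molecules, by 2.3 kcal/mol, both in electronic energy in the gas phase. Set against B3LYP-D3(BJ)/def2-SVP, M06-2X/6-31G(d)//B3LYP-D3(BJ)/def2-SVP raises the barrier, counted from the separated molecules, by 3.8 kcal/mol, both in electronic energy in the gas phase. Set against B3LYP-D3(BJ)/def2-SVP, ωB97X-D/def2-TZVP//B3LYP-D3(BJ)/def2-SVP raises the barrier, counted from the separated molecules, by 7.1 kcal/mol, both in electronic energy in the gas phase.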